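Two bonds are at issue in `C1C[N:6]2CCC1[C@@H](C2)NC(c1sc(cc1)-c1cccs1)=O.[CH3:5][Br:8]>>O=C(N[C@@H]1C[N@+:6]2([CH3:5])CC[C@H]1CC2)c1ccc(-c2cccs2)s1.[Br-:8]`: N6-C5 forms and C5-Br8 breaks. In kind, the step is a substitution of halide by a tertiary amine. In the substrate, N6 is the bridgehead nitrogen of a bicyclic amine and is bonded to three carbons. The amide and the two linked thiophene rings carry none of the bonds that change. In the product, N6 bears four carbons and a formal positive charge, and Br8 stands alone as bromide. Two neutral reactants thus give two ions.

How high is the saddle point between these two sides? When one number is quoted as the barrier, which kind of energy stands behind it, and which zero?

For the energies here, gas-phase electronic energy is meant, measured from the isolated molecules, unless said otherwise. Energies and coordinates rest on OrbMol v2 (a neural network potential).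

Electronic energy is the barest kind, and the reasoning begins there. For this step the computation finds a barrier of 21.3 kcal/mol, in electronic energy, above the separated molecules. A single initial conformer lies behind the barrier.

In the treatment of low modes after Grimme, each vibration's entropy lies between that of a harmonic oscillator and that of a free rotor, and the softer the vibration, the closer to the rotor, while zero-point energy and enthalpy stay harmonic. The same saddle point now carries a barrier of 34.1 kcal/mol, in free energy (low modes treated after Grimme, 298 K, 1 atm), above the separated molecules. Set side by side, in free energy, the barrier counted from the separate molecules is 12.8 kcal/mol higher than in electronic energy.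

What of the zero? The substrate and the bromomethane offer two: the molecules apart, or the two joined in one minimum. The second zero gives the saddle point a barrier of 24.0 kcal/mol, in electronic energy, above the partners' complex. From the partners' complex the electronic barrier is 2.7 kcal/mol higher than from the separate molecules. With that same zero, the other kind of energy gives a barrier of 27.0 kcal/mol, in free energy, above the complex of both partners. The potential stands in for ωB97M-V/def2-TZVPD.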